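The ketene `CS[CH:5]=[C:4]=O` carries a methylthio group and a hydrogen on C5, which is doubly bonded to the central carbon C4, and C4 has its second double bond to the ketene oxygen. The aldehyde `[O:1]=[CH:9]c1cccc(C(F)(F)F)c1` has its carbonyl carbon C9 doubly bonded to O1; C9 also bears a hydrogen and a benzene ring, and a trifluoromethyl group stands on that ring meta to C9. The step as drawn is `CS[CH:5]=[C:4]=O.FC(F)(F)c1cccc([CH:9]=[O:1])c1>>CS[C@H:5]1[C:4](=O)[O:1][C@@H:9]1c1cccc(C(F)(F)F)c1`. The step drawn here, read from left to right, is a [2+2] cycloaddition of a ketene with a carbonyl compound to a beta-lactone. The product `CS[C@H:5]1[C:4](=O)[O:1][C@@H:9]1c1cccc(C(F)(F)F)c1` is one molecule built on a four-membered ring of C5, C4, O1 and C9, in which C4 is the carbonyl carbon of the lactone and O1 is the ring oxygen. Two bonds are new on the product side: C5-C9 joins the sulfur-bearing ketene carbon to the former aldehyde carbon, and C4-O1 joins the central ketene carbon to the former aldehyde oxygen. C5-C4 drops to a single bond. C9-O1 likewise drops to a single bond. C5 and C9 are stereocentres in the product, each with four different substituents, and the product is drawn with a defined configuration at both. The energies are electronic, in the gas phase; the geometries come from B3LYP-D3(BJ)/def2-SVP and stay the same at both levels; each reaction energy is taken between the separate, relaxed molecules of the two sides. This step's reaction energy is -21.3 kcal/mol at B3LYP/def2-SVP and -27.9 kcal/mol at B3LYP-D3(BJ)/def2-SVP: a shift of -6.6 kcal/mol. Among the 383 steps counted for this class, the shift has a median of -5.6 kcal/mol, eight of ten from -7.2 kcal/mol to -4.3 kcal/mol; among those counted, this step lies inside that span. On a further step of the class, its reaction energy at B3LYP/def2-SVP less 5.6 kcal/mol stands for the one at B3LYP-D3(BJ)/def2-SVP, give or take 1.6 kcal/mol, that span's farthest reach from its median; the margin tells how well the one level can stand in for the other in this class, not how accurate either is. Applied to this step, the rule turns -21.3 kcal/mol into -26.9 kcal/mol (less 5.6 kcal/mol); the calculation at B3LYP-D3(BJ)/def2-SVP has -27.9 kcal/mol; the difference, 1.0 kcal/mol, is inside the margin.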